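Look at the groups on the reacting atoms, in the reaction as drawn: `CS[C:4](=[S:5])[O:8][C@@:9](C)(C(C)C)[CH3:3]>>CS[C:4]([SH:5])=[O:8].CC(C)[C:9](C)=[CH2:3]`. The left side is one molecule, a xanthate ester. Its central carbon, C4, carries a methylthio group, a double bond to S5 and a single bond to O8. O8 is bonded to C9, a tertiary carbon with no hydrogen of its own. C9 bears an isopropyl group and two methyl groups. One of these methyl groups is C3, and H3 is one of its three hydrogens. The right side has two molecules. One keeps C4 with its methylthio group, now with a double bond to O8 and a single bond to S5, and S5 carries the former H3. The other is a six-carbon alkene, with C3 as its methylene end and C9 carrying the remaining methyl group and the isopropyl group.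

As drawn, from left to right, this step is a Chugaev elimination.

Now go through the bonds. H3-S5 forms, and it is the one new bond between atoms that were apart. H3-C3 breaks and C9-O8 breaks, so two bonds are lost. C3-C9 rises to a double bond. O8-C4 rises to a double bond. C4-S5 drops to a single bond. H3 therefore moves from a carbon to a sulfur, and O8 parts from C9 while staying on C4. S5 and O8 are both bonded to C4, so the atom that takes up H3 and the atom that leaves C9 are neighbours of one carbon. C3 and C9 are neighbours too, so the carbon that gives up H3 and the carbon that gives up O8 end up joined by the new double bond. The methylthio group on C4 keeps its bonds as drawn, and so do the isopropyl group and the remaining methyl group on C9. At the saddle point the reacting atoms form a ring of six atoms: H3, S5, C4, O8, C9 and C3.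

Counted from the minimum at the reactant end of the path, the energies are electronic, at B3LYP-D3(BJ)/def2-SVP in the gas phase; how far a bond has come is measured by the share made of its change in Wiberg bond order from end to end of the path. 23.5 kcal/mol up to the saddle point, +5.1 kcal/mol from end to end of the path. At the saddle point H3-S5 measures 1.86 Å (bond order 0.29), H3-C3 measures 1.22 Å (bond order 0.62) and C9-O8 measures 2.30 Å (bond order 0.16). At the saddle point the three forming and breaking bonds have come 49% of their way on the mean; its class, 61 steps computed alike, has a median of 45%, with eight of ten from 40% to 51%: this step lies inside that span. Of these steps the half with a reaction energy of +3.3 kcal/mol or under has its saddle points at a median of 42%, the other half at 48%: in this class the bonds have come less far at the saddle points of the steps with the lower reaction energies; this step is of the half with the higher reaction energies. Taken class by class, 116 classes computed alike: the classes' saddle points lie at a median of 27% in the third with the most downhill median reaction energies (-107.7 kcal/mol to -31.9 kcal/mol), 40% in the middle third, 51% in the third at the uphill end (-6.0 kcal/mol to +37.8 kcal/mol); this step's class, at +3.3 kcal/mol, belongs to the last third; for related steps textbooks know this direction, the more downhill the earlier the saddle point, as the Hammond postulate. In this step's class the bonds have come within 6 points of the class's median in eight of ten or more of the steps: so much to allow for on a next step of the class; less far the lower that next step's reaction energy.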